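Which bonds change in `COc1cccc(/[CH:8]=[CH:2]/[CH2:5][O:7][C:4]#[N:1])c1>>COc1cccc([C@@H:8]([CH:2]=[CH2:5])[N:1]=[C:4]=[O:7])c1`, and what barrier does the calculation give for this step?

The bond to be made is N1-C8, and the bond to be broken is O7-C5. As drawn, from left to right, this step is a [3,3]-sigmatropic rearrangement of an allylic cyanate or thiocyanate to an isocyanate or isothiocyanate.

Start with the reactant. It has a benzene ring of six carbons carrying two substituents, with one ring carbon between them. One substituent is a methoxy group. The other is a three-carbon chain, attached to the ring through C8. C8 bears one hydrogen and is joined by a trans double bond to C2, which also bears one hydrogen. C2 is joined by a single bond to C5, a methylene carbon. C5 holds O7, and O7 is bonded to C4, the carbon of a cyano group whose nitrogen is N1. C4 and N1 share a triple bond. The reacting chain therefore runs N1, C4, O7, C5, C2, C8, and its two ends, N1 and C8, are the atoms of the new bond. At the saddle point these reacting atoms form a ring of six atoms.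

Four other bonds change their order. C4-O7 rises to a double bond. N1-C4 drops from a triple to a double bond. C5-C2 rises to a double bond. C2-C8 drops to a single bond.

In the product, C8 is a stereocentre bearing the benzene ring, one hydrogen, N1 and C2. C2 and C5 form a vinyl group with C5 as its methylene end, and N1, C4 and O7 form an isocyanate group.

On geometries from B3LYP-D3(BJ)/def2-SVP throughout: electronic energies in the gas phase, with barriers from the reactant at its lowest located minimum. This step's barrier reads 20.2 kcal/mol at M06-2X/def2-TZVP and 17.6 kcal/mol at ωB97M-V/def2-TZVP, a move by -2.6 kcal/mol. For that change the class's median is -2.2 kcal/mol over 165 steps computed alike; eight of ten lie between -2.8 kcal/mol and -1.1 kcal/mol; this step lies inside that span. For a next step of this class computed alike: add the class's median to the barrier at M06-2X/def2-TZVP and allow for 1.1 kcal/mol: so near the sum came to the barrier at ωB97M-V/def2-TZVP in eight of ten or more of these steps. On this step itself 20.2 kcal/mol with the median added gives 18.0 kcal/mol, 0.4 kcal/mol from the 17.6 kcal/mol at ωB97M-V/def2-TZVP: within that allowance.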